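The bonds that have to break in `C/C(c1ccncc1)=[C:6]1/[CH2:1][C:3](=O)[O:8]1>>CC(c1ccncc1)=[C:6]=[O:8].O=[C:3]=[CH2:1]` are C1-C6 and C3-O8. The step drawn here, read from left to right, is a [2+2] cycloreversion of a 4-alkylidene beta-lactone to two ketenes. The reactant holds a four-membered ring of C6, C1, C3 and O8. C1 is a methylene carbon bonded to C6 and C3. C3 is the carbonyl carbon of the lactone, and O8 is the ring oxygen bridging C3 and C6. C6 bears no hydrogen and carries an exocyclic double bond to an alkene carbon; that carbon bears a methyl group and a pyridine ring, attached through the ring carbon para to the nitrogen. The two bonds that break are opposite edges of the ring, which leaves two fragments, one of C1 and C3, the other of C6 and O8. In the first fragment, C1-C3 rises to a double bond, giving the parent ketene with C1 as its methylene end. In the second, O8-C6 rises to a double bond, and C6 becomes the carbonyl carbon of a ketene whose other end is the substituted alkene carbon. Every barrier is taken from the reactant at its lowest located minimum; nothing was optimised in a solvent model: the gas-phase geometries are kept, and the energy in such a model is computed on them as they are; the level is B3LYP-D3(BJ)/def2-SVP throughout, and the kind of energy is electronic. This step has a barrier of 46.2 kcal/mol in the gas phase and one of 43.6 kcal/mol in a conductor-like polarizable continuum model of toluene: the change of medium shifts the barrier by -2.6 kcal/mol. Looking at all 55 counted steps of this class, eight of ten shifts lie from -3.6 kcal/mol to -1.5 kcal/mol, around a median of -2.5 kcal/mol; this step belongs to those counted and lies within that span. As for a further step of this class, the barrier in the gas phase less 2.5 kcal/mol serves as the estimate of the one in the conductor-like model of toluene; the margin that goes with the estimate is 1.1 kcal/mol (so far does the span reach from its median); no error of a continuum model is in that margin, only the spread of the shift. Taking this step as the case, 46.2 kcal/mol less 2.5 kcal/mol is 43.7 kcal/mol; the calculation in the conductor-like model of toluene gives 43.6 kcal/mol, and that leaves 0.1 kcal/mol, inside the margin; had nothing been taken off, 2.6 kcal/mol would lie between the two.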